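The ring of reacting atoms at the saddle point of `[CH2:7]=[N+:9]=[N-:4].FC(F)(F)[N:1]=[CH2:6]>>FC(F)(F)[N:1]1[N:4]=[N:9][CH2:7][CH2:6]1` has five members, in the order C7, N9, N4, N1, C6 and back to C7. As drawn, from left to right, this step is a 1,3-dipolar cycloaddition of a diazo compound to an imine.

The diazo compound on the left is a chain of three heavy atoms. C7 is a methylene end with two hydrogens, joined by a double bond to the central N9, which carries a formal positive charge. N9 is joined by another double bond to the terminal N4, which carries a formal negative charge and has no substituent. The imine is neutral. Its double bond joins C6, a second methylene end with two hydrogens, to N1. N1 carries the trifluoromethyl group, whose carbon holds three fluorines and has no bond among those that change.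

The two ends of the chain, C7 and N4, meet the two atoms of the imine double bond, C6 and N1. Two bonds form: C7-C6 joins the two methylene carbons, and N4-N1 joins the terminal nitrogen of the chain to the nitrogen that bears the trifluoromethyl group. The drawn product pairs carbon with carbon and nitrogen with nitrogen. No bond breaks as drawn. C7-N9 drops to a single bond. C6-N1 drops to a single bond. N9-N4 stands as a double bond on both sides of the arrow as drawn.

The product is a neutral five-membered ring of three nitrogens and two carbons. Its two carbons are adjacent methylene units, N1 now has three neighbours, one of them the trifluoromethyl group, and N4 and N9 carry no formal charge.

Both barriers count from the separated molecules, at B3LYP-D3(BJ)/def2-SVP, with geometries and harmonic frequencies of that level, as ideal gases at 298.15 K and 1 atm each; in this class two molecules meet at the saddle point. From electronic to Gibbs free energy a barrier adds three changes: zero-point energy, thermal enthalpy, and entropy times minus the temperature. A correction of +13.4 kcal/mol leads from 6.0 kcal/mol in electronic energy to 19.4 kcal/mol in free energy. By itself the entropy term is +12.3 kcal/mol: two molecules that moved freely are one unit at the saddle point, and that motion is now vibration. Over 54 counted reactions of the class: a median of +14.7 kcal/mol, +13.8 kcal/mol to +15.8 kcal/mol for four in five; here it lies under that range. What to try on a further reaction of the class: add 14.7 kcal/mol, allow a margin of 1.1 kcal/mol; at least four cases in five stayed inside that. Here: 6.0 kcal/mol plus 14.7 kcal/mol makes 20.7 kcal/mol, against 19.4 kcal/mol computed: 1.3 kcal/mol apart, outside the margin.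

How often such an estimate holds was counted on some computed cases of the class; for further cases it may hold less often.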